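The cyanomethyl member: `C[C@@H:3]1[CH:8]=[C:7](CC#N)[CH2:4][C:5]1=[O:1]>>C/[CH:3]=[CH:8]/[C:7](CC#N)=[CH2:4].[C-:5]#[O+:1]`. The formyl member: `C[C@H:3]1[CH:8]=[C:7](C=O)[CH2:4][C:5]1=[O:1]>>C/[CH:3]=[CH:8]/[C:7](C=O)=[CH2:4].[C-:5]#[O+:1]`. Taken from left to right as drawn, the one reaction is a cheletropic loss of carbon monoxide from a cyclic ketone to a diene and so is the other.

Both reactions have a ring of one kind on the left-hand side: a five-membered cyclic ketone with one ring double bond and a methyl group on a ring carbon. Within that ring, C5 is the carbonyl carbon, double-bonded to O1 and joined to C3, which bears the methyl group, and to the methylene carbon C4; C7 and C8 carry the ring double bond. The right-hand side of each reaction holds two molecules, an open-chain diene and carbon monoxide. C3-C5 and C4-C5 are gone, and the ring with them. C3-C8 rises to a double bond, C7-C4 rises to a double bond, and C8-C7 drops to a single bond. The chain of the diene reads C3, C8, C7, C4. C5 and O1 make up the carbon monoxide, drawn with a triple bond and formal charges, negative on C5 and positive on O1. The one group changed is the substituent on C7: the cyanomethyl member has a cyanomethyl group there, the formyl member a formyl group. On each side the group sits on C7, an atom whose bonds change, with C4 between C7 and C5.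

Reaction energies are ranked with their signs, the more negative being the lower, and not ranked at 1.0 kcal/mol or less apart; a reaction energy is, for both members, the difference between the separate, relaxed molecules of the two sides, left-hand side subtracted from right-hand side; only the level changes; the reaction energies stay electronic and in the gas phase; reactants and products keep the structures optimised at B3LYP-D3(BJ)/def2-SVP, at whichever level their energy is computed. The cyanomethyl member has a reaction energy of 23.6 kcal/mol at B3LYP/def2-SVP, the formyl member one of 24.6 kcal/mol; the two differ by 1.0 kcal/mol: too close to call. At B3LYP-D3(BJ)/def2-SVP, 27.4 kcal/mol is computed as the reaction energy of the cyanomethyl member, 28.5 kcal/mol as that of the formyl member; the two differ by 1.1 kcal/mol, with the cyanomethyl member the lower. The difference, the formyl member's reaction energy less the cyanomethyl member's, is what a formal exchange would cost or give: the formyl member's reaction forwards together with the cyanomethyl member's backwards. From B3LYP/def2-SVP to B3LYP-D3(BJ)/def2-SVP, +3.8 kcal/mol is the shift of the cyanomethyl member's reaction energy and +3.9 kcal/mol that of the formyl member's; that takes the difference from +1.0 kcal/mol to +1.1 kcal/mol: a change of 0.1 kcal/mol. In this class, where 320 pairs of 264 reactions are counted, a pair's difference changes by a median of 0.2 kcal/mol, against 3.9 kcal/mol for a reaction energy alone, both as sizes; in eight pairs out of ten the change is 0.4 kcal/mol or less; a lower member can be named at B3LYP/def2-SVP in 192 pairs: at B3LYP-D3(BJ)/def2-SVP the same member is lower in 178, the other in none, and the call is too close in 14; this pair was itself counted. If the pair is a new one of this class, estimate the difference at B3LYP-D3(BJ)/def2-SVP by the one at B3LYP/def2-SVP; eight times out of ten the two lie within 0.4 kcal/mol; the lower member stays the lower in 178 of 192 pairs that can be ranked; one reaction energy alone shifts by 3.9 kcal/mol in the median, at least double the 0.2 kcal/mol of a difference; agreement between the two settings is counted; the accuracy of either level is a separate matter. For this pair the rule is off by 0.1 kcal/mol, a miss within the 0.4 kcal/mol that covers eight pairs in ten; the call is too close at B3LYP/def2-SVP; at B3LYP-D3(BJ)/def2-SVP the lower reaction energy belongs to the cyanomethyl member.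

How often such an estimate holds was counted on some computed cases of the class; for further cases it may hold less often.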